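Notes to self on the fragmentation of `[CH3:1][CH2:8][O:9][C:7](C)(N)[NH2:5]`. Start with what is drawn. C7 is a saturated carbon bearing four groups: a methyl group, a free amino group, the amino nitrogen N5 that carries H5, and the ethoxy oxygen O9. From O9 the chain runs on to the methylene carbon C8 and ends at the methyl carbon C1. Going round H5, N5, C7, O9, C8, C1 gives the ring of six reacting atoms. The labelled reaction is `C[C:7](N)([O:9][CH2:8][CH3:1])[NH2:5]>>[H]/[N:5]=[C:7](/C)N.[O:9]=[CH2:8].[CH4:1]`. Three bonds break, namely N5-H5, C7-O9 and C8-C1. One new bond, C1-H5, forms. C7-N5 rises to a double bond, and C8-O9 rises to a double bond too. The products are the amidine `[H]/N=C(/C)N`, formaldehyde `C=O` and methane `C`.

What one would expect from the structures alone comes from a blind forecast. The forecaster reasoned that the two amino groups on C7 push electron density toward the carbon-oxygen bond, so that its cleavage should be the most willing part of the motion. The freed oxygen was expected to build double-bond character toward C8 and thereby loosen the carbon-carbon bond. The forecaster argued that a methyl carbon cannot stabilise negative charge, so the hydrogen should arrive as that bond goes. It pictured N5-H5 stretched toward C1 near the saddle point while C8-C1 would only begin to extend, which would put the N-H bond ahead of the carbon-carbon bond. Since the heavy atoms would by then have rearranged, the forecaster concluded that the transition state should be late. The path was expected to run in two stages over one saddle point. The forecaster thought that releasing methane by carbon-carbon cleavage should be costly, and that amidine and carbonyl formation would compensate only weakly.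

Now the walk along the path, with conventions noted once: the level is B3LYP-D3(BJ)/def2-SVP in the gas phase and the energies are given in electronic energy, unless something else is named; a barrier is counted from the minimum at the reactant end of the path. Also, the bond orders are of Wiberg's kind, in the IAO basis.

The thing to look at in the middle of the stretch is the pair of heavy-atom bonds set beside the two bonds to H5: 50% into the stretch of the path in which the bonds change, the electronic energy at B3LYP-D3(BJ)/def2-SVP in the gas phase stands at 53.4 kcal/mol above the minimum at the reactant end of the path; C1-H5 is 1.78 Å long (bond order 0.07), N5-H5 is 1.03 Å long (0.81), C7-O9 is 2.18 Å long (0.23), C8-C1 is 2.02 Å long (0.70). Even here, before the saddle point, C8-C1 is stretched further than in the forecast, which had it only beginning to extend.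

Where is the top? In the calculation the transition state lies at 70% of the stretch of the path in which the bonds change. The climb comes out as a barrier of 59.3 kcal/mol in electronic energy above the minimum at the reactant end of the path at B3LYP-D3(BJ)/def2-SVP in the gas phase. A single-point energy on the same geometry gives a barrier of 67.0 kcal/mol in electronic energy above the minimum at the reactant end of the path at ωB97M-V/def2-TZVP//B3LYP-D3(BJ)/def2-SVP in the gas phase. On the height, the blind forecast of 62.0 kcal/mol for the barrier in electronic energy above the minimum at the reactant end of the path at B3LYP-D3(BJ)/def2-SVP in the gas phase was 2.7 kcal/mol too high. As for the position of the saddle point, the blind forecast that the transition state would be late does not hold: judged by how far the bond changes have come, the transition state is central.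

Next question: do the bonds change together or one after another? For the carbon-oxygen bond the computed answer is that along the path C8-C1 lags behind C7-O9, and along the path C7-O9 changes before N5-H5. For the hydrogen transfer itself, along the path N5-H5 and C1-H5 change together. Concerning the sequence of the N-H and carbon-carbon cleavages, the blind forecast that N5-H5 would change before C8-C1 along the path has the numbers leaning against it: they put C8-C1 ahead, though not by enough on every measure for a firm call. The forecast that the path would run in two stages does not hold: the path has a single stage.

What remains is the product end, where the check is on whether the former H5 sits on C1 and how the three fragments stand apart: 100% into the stretch of the path in which the bonds change, the electronic energy at B3LYP-D3(BJ)/def2-SVP in the gas phase stands at 31.8 kcal/mol above the minimum at the reactant end of the path; C1-H5 is 1.10 Å long (bond order 0.87), N5-H5 is 1.84 Å long (0.07), C7-O9 is 2.45 Å long (0.02), C8-C1 is 2.57 Å long (0.04).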